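`COC(OC)[C@@:1]1([Se@@:9](C)=[O:7])CC[CH2:4]1`

The reacting carbon C1 is a member of a four-membered ring. It carries a dimethoxymethyl group and the selenium atom Se9, and Se9 bears a methyl group and the oxygen O7. Next to C1 in the ring stands C4, a methylene carbon that holds H4. The step as drawn is `COC(OC)[C@@:1]1([Se@@:9](C)=[O:7])CC[CH2:4]1>>COC(OC)[C:1]1=[CH:4]CC1.C[Se:9][OH:7]`.

As drawn, from left to right, this step is a selenoxide syn elimination.

The H4-O7 bond forms. The H4-C4 and C1-Se9 bonds break, Se9-O7 drops to a single bond, and C4-C1 rises to a double bond in the ring. Se9 leaves with its methyl group, O7 and H4 as one molecule.

From the structures one would expect a weak carbon-selenium bond and a polarised selenium-oxygen unit, with O7 as a strong internal base. The forecaster reasoned, mistakenly, that the acetal carbon could stabilise a partial positive charge on C1; the acetal group in fact withdraws electrons inductively. The forecaster expected the double bond in the four-membered ring to raise the barrier, since the ring should begin to flatten on the way to the saddle point. The forecaster judged that the ring would lift the barrier on balance. The new oxygen-hydrogen bond was expected to supply the driving force. The cyclobutene product should cut into that gain, and the electronic energy would capture no entropic gain. The forecaster concluded that the step would release energy on balance.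

The level is ωB97M-V/def2-TZVP//B3LYP-D3(BJ)/def2-SVP in the gas phase, the energies are given in electronic energy and a barrier is counted from the reactant at its lowest located minimum, unless something else is named. The calculation gives a barrier of 29.0 kcal/mol above the reactant at its lowest located minimum, in electronic energy at ωB97M-V/def2-TZVP//B3LYP-D3(BJ)/def2-SVP in the gas phase. The blind forecast of 21.0 kcal/mol for the barrier in electronic energy above the reactant at its lowest located minimum at ωB97M-V/def2-TZVP//B3LYP-D3(BJ)/def2-SVP in the gas phase lies 8.0 kcal/mol under the calculated value.

The path itself opens from a minimum of its own, and from that starting point the same saddle point carries a barrier of 26.3 kcal/mol above the minimum at the reactant end of the path, in electronic energy at ωB97M-V/def2-TZVP//B3LYP-D3(BJ)/def2-SVP in the gas phase.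

The next question is the level of theory. Level after level on the same structures (the saddle point and the minima on both sides, from B3LYP-D3(BJ)/def2-SVP), the barrier in electronic energy above the reactant at its lowest located minimum in the gas phase reads 19.5 kcal/mol at B3LYP-D3(BJ)/def2-SVP, 23.7 kcal/mol at B3LYP-D3(BJ)/def2-TZVP, 27.6 kcal/mol at M06-2X/def2-TZVP and 29.0 kcal/mol at ωB97M-V/def2-TZVP. Set against the level of the geometries, from B3LYP-D3(BJ)/def2-SVP to B3LYP-D3(BJ)/def2-TZVP//B3LYP-D3(BJ)/def2-SVP the barrier, counted from the reactant at its lowest located minimum, rises by 4.2 kcal/mol; both barriers are in electronic energy in the gas phase. Likewise, from B3LYP-D3(BJ)/def2-SVP to M06-2X/def2-TZVP//B3LYP-D3(BJ)/def2-SVP the barrier, counted from the reactant at its lowest located minimum, rises by 8.1 kcal/mol; both barriers are in electronic energy in the gas phase.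

The path closes with a reaction energy of -6.2 kcal/mol between the minima at the two ends of the path, in electronic energy at ωB97M-V/def2-TZVP//B3LYP-D3(BJ)/def2-SVP in the gas phase. The same two ends show a reaction energy of -9.3 kcal/mol between the minima at the two ends of the path, in electronic energy at B3LYP-D3(BJ)/def2-SVP in the gas phase. The product molecules come to a reaction energy of 6.2 kcal/mol between the separate, relaxed molecules of the two sides, in electronic energy at ωB97M-V/def2-TZVP//B3LYP-D3(BJ)/def2-SVP in the gas phase. The blind forecast of -4.0 kcal/mol for the reaction energy in electronic energy between the separate, relaxed molecules of the two sides at ωB97M-V/def2-TZVP//B3LYP-D3(BJ)/def2-SVP in the gas phase lies 10.2 kcal/mol under the calculated value.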